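Notes for later, one step only. At the reactant end of the path every bond is as drawn on the left of `CC(C)(C)[N+:2](=[CH2:7])[O-:1].C1CC1[C:3]#[CH:8]>>CC(C)(C)[N:2]1[CH2:7][C:3](C2CC2)=[CH:8][O:1]1`.

Left partner, by labels: N2 carries a tert-butyl group and a formal plus charge, it is double-bonded to the methylene carbon C7 and single-bonded to O1, and O1 carries the formal minus charge. Right partner: C3 is triple-bonded to C8, C3 carries the cyclopropyl group, a ring of three carbons, and C8 carries the one hydrogen.

Now the right side of the arrow. The product has a ring of five atoms. Walking round it: N2 is joined to C7, C7 to C3, C3 to C8, C8 to O1, and O1 back to N2. Two bonds form, C7-C3 and O1-C8. Each one links an end of the left partner to an end of the right partner: the methylene carbon goes to the carbon with the cyclopropyl group, and the oxygen goes to the carbon with the hydrogen. C7-N2 drops to a single bond. C3-C8 is drawn triple on the left and double on the right, and it is the one double bond of the new ring. N2-O1 is drawn single on both sides, and the formal charges on N2 and O1 are gone on the right. The tert-butyl group stays on N2 and the cyclopropyl group stays on C3.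

As drawn, from left to right, this step is a 1,3-dipolar cycloaddition of a nitrone to an alkyne.

Conventions, so that I can read these notes again: the level is B3LYP-D3(BJ)/def2-SVP in the gas phase, the energies are given in electronic energy and a barrier is counted from the complex of the two partners, unless something else is named. And by bond order is meant the Wiberg bond order in the IAO basis.

Now the path itself. The atoms to watch are C7 with C3, and O1 with C8. At 3% of the stretch of the path in which the bonds change, the electronic energy at B3LYP-D3(BJ)/def2-SVP in the gas phase is 9.3 kcal/mol above the complex of the two partners, with C7-C3 at 2.65 Å (bond order 0.06), O1-C8 at 2.45 Å (0.07).

Where does the transition state lie? The transition state is reached at 41% of the stretch of the path in which the bonds change.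

How far have the two forming bonds come there, in bond order? The two forming bonds have made 32% of their change in bond order at the transition state, on average: by that measure (under 40% early, over 60% late) it is early; where it lies on the way, in per cent of the stretch, is another measure.

How high is that point? The calculation finds a barrier of 17.7 kcal/mol in electronic energy above the complex of the two partners at B3LYP-D3(BJ)/def2-SVP in the gas phase. Beside it stands a barrier of 20.6 kcal/mol in electronic energy above the complex of the two partners at ωB97M-V/def2-TZVP//B3LYP-D3(BJ)/def2-SVP in the gas phase.

The path has a single stage.

Now C7-C3 and O1-C8 once again, at the other side of the stretch. At 98% of the stretch of the path in which the bonds change, the electronic energy at B3LYP-D3(BJ)/def2-SVP in the gas phase is 28.2 kcal/mol below the complex of the two partners, with C7-C3 at 1.55 Å (bond order 0.96), O1-C8 at 1.44 Å (1.00).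

From the point at 98% of that stretch the energy has 12.1 kcal/mol yet to fall to the minimum at the product end of the path. The step as drawn comes with a -40.3 kcal/mol reaction energy in electronic energy between the minima at the two ends of the path at B3LYP-D3(BJ)/def2-SVP in the gas phase.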